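`C[N+:8]([BH-:1](C1CC1)C1CC1)=[CH2:3]`

The bonds at stake are H1-C3 and B1-H1, labelled in this reaction: `C[N+:8]([BH-:1](C1CC1)C1CC1)=[CH2:3]>>C[N:8]([B:1](C1CC1)C1CC1)[CH3:3]`. As drawn, from left to right, this step is a hydride shift from boron to carbon in the Lewis adduct of a borane and an imine. The step starts from the Lewis adduct of the borane and the imine, and the B-N bond stays; the saddle point and the path are computed here for that adduct alone, in the gas phase. The reactant is a single molecule with two formal charges. N8 carries the plus charge and B1 the minus charge, and these two atoms are bonded to each other. N8 also bears a methyl group and is double-bonded to C3, a methylene end. B1 also bears H1 and two cyclopropyl groups, which gives it four bonds. B1 and C3 are both bonded to N8, so H1 moves between two neighbours of one nitrogen. H1 passes from B1 to C3: H1-C3 forms and B1-H1 breaks. C3-N8 drops to a single bond, and C3 ends as a methyl group. In the product the formal charges are gone. N8 bears two methyl groups and B1, and B1 has three bonds, one to N8 and one to each cyclopropyl group. A solvent model enters by single points alone, on the geometries optimised in the gas phase; the level is B3LYP-D3(BJ)/def2-SVP throughout, and the kind of energy is electronic; each barrier stands above the reactant at its lowest located minimum. From the gas phase to a conductor-like polarizable continuum model of acetonitrile this step's barrier goes from 28.7 kcal/mol to 30.9 kcal/mol: the change of medium shifts the barrier by +2.2 kcal/mol. Taking the 108 counted steps of the class together, the shifts centre on a median of +2.7 kcal/mol, with eight of ten inside +1.9 kcal/mol to +3.3 kcal/mol; this step is one of the counted; it lies within that span. When a further step of the class is taken up, add 2.7 kcal/mol to its barrier in the gas phase to estimate the one in the conductor-like model of acetonitrile; the margin that goes with the estimate is 0.8 kcal/mol (so far does the span reach from its median); the margin is as wide as the shift scatters in the class and says nothing of a model's accuracy. This step's barrier by the rule is 28.7 kcal/mol plus 2.7 kcal/mol, which is 31.4 kcal/mol; in the conductor-like model of acetonitrile the calculation finds 30.9 kcal/mol, and that leaves 0.5 kcal/mol, inside the margin; had nothing been added, 2.2 kcal/mol would lie between the two.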